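In `COC(=O)[C:3](/[CH:5]=[N:4]/COC(C)=O)=[N+:7]=[N-:2]>>COC(=O)[c:3]1[cH:5][n:4](COC(C)=O)[n:2][n:7]1`, N4-N2 is the bond to be made, and the set of bonds to be broken is empty.

As drawn, from left to right, this step is a ring closure of an alpha-diazoimine to a 1,2,3-triazole.

On the left stands an open chain. C3 carries the methyl ester group and is doubly bonded to N7, which is doubly bonded in turn to the terminal N2. N7 bears the formal positive charge and N2 the formal negative one. C3 is also singly bonded to C5, a carbon with one hydrogen, and C5 is doubly bonded to N4. N4 carries the acetoxymethyl group, joined to it through the methylene end.

On the right stands a five-membered ring of two carbons and three nitrogens, drawn with no formal charges.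

The new bond N4-N2 joins the imine nitrogen to the terminal diazo nitrogen and closes the ring. With the ring written in localised bonds, N4-C5 and C3-N7 each drop to a single bond and C5-C3 rises to a double bond. N4 has three neighbours on the right: C5, N2 and the methylene carbon. N2, the end of the chain on the left, has two: N4 and N7.

All energies are electronic energies in the gas phase; reaction energies are differences between the reactant and the product, each at its lowest located minimum; the geometries come from B3LYP-D3(BJ)/def2-SVP and stay the same at both levels.

The reaction energy of this step is -17.2 kcal/mol at M06-2X/def2-TZVP, -19.8 kcal/mol at ωB97M-V/def2-TZVP; the shift is -2.6 kcal/mol.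

For this class (92 counted steps), the shift has its median at -2.4 kcal/mol; -2.9 kcal/mol to -1.8 kcal/mol holds eight of ten; this step, one of those counted, lies inside that span.

For a further step of this class, take 2.4 kcal/mol off its reaction energy at M06-2X/def2-TZVP to estimate the one at ωB97M-V/def2-TZVP, allowing 0.6 kcal/mol (how far the span above reaches from its median); it is the shift's spread that the margin measures: how near either level comes to the true value is another matter.

Applied to this step, the rule turns -17.2 kcal/mol into -19.6 kcal/mol (less 2.4 kcal/mol); at ωB97M-V/def2-TZVP the calculation gives -19.8 kcal/mol, a gap of 0.2 kcal/mol, inside the margin.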